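In `Fc1ccc([N:9]=[N+:8]=[N-:5])cc1.COC(=O)OC[C:1]#[CH:2]>>COC(=O)OC[c:1]1[n:9](-c2ccc(F)cc2)[n:8][n:5][cH:2]1`, the azide carries a fluorophenyl ring on N9, and its far end, N5, bears no substituent. On the alkyne, C2 is the terminal carbon and bears one hydrogen. C1 bears a methylene group, and that methylene is joined through oxygen to a methyl carbonate. As drawn, from left to right, this step is a 1,3-dipolar cycloaddition of an azide to an alkyne. Two bonds form, N9-C1 and N5-C2. The product carries a five-membered ring of three nitrogens and two carbons. In that ring the carbon bearing the methylene is bonded to the nitrogen bearing the aryl group.

What would one expect of the barrier from these structures alone? The forecaster reasoned that the fluorine would be a weak and distant perturbation of the azide. It reasoned that the carbonate would act on the triple bond only inductively from one carbon away. The forecaster judged that C1 beside the aryl-bearing N9 would be the harder orientation. It expected an uncatalysed addition of two such untuned partners to be slow. The forecaster reasoned that the step would trade pi bonds for two sigma bonds and an aromatic ring. It expected that trade to release a great deal of energy. It thought that the peripheral substituents would change that amount only slightly.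

What follows is electronic energy at ωB97M-V/def2-TZVP on geometries from B3LYP-D3(BJ)/def2-SVP in the gas phase, with each barrier counted from the separated molecules, wherever nothing else is named. For the joining of the azide to the alkyne the calculation gives a 16.5 kcal/mol barrier at ωB97M-V/def2-TZVP//B3LYP-D3(BJ)/def2-SVP in the gas phase, in electronic energy, above the separated molecules. The blind forecast of 25.0 kcal/mol for the barrier in electronic energy above the separated molecules at ωB97M-V/def2-TZVP//B3LYP-D3(BJ)/def2-SVP in the gas phase proved 8.5 kcal/mol too high.

That number depends on where the count begins. The two partners also form a complex, which is the minimum at the reactant end of the path. From that starting point the calculation finds a 24.6 kcal/mol barrier at ωB97M-V/def2-TZVP//B3LYP-D3(BJ)/def2-SVP in the gas phase, in electronic energy, above the complex of the two partners. The gap between the two zeros can also be read at the level of the geometries. Counted from the complex of the two partners the barrier in electronic energy at B3LYP-D3(BJ)/def2-SVP in the gas phase is 10.7 kcal/mol higher than counted from the separated molecules. The depth of the complex is no sharp number here: in a double-zeta basis close partners borrow each other's basis functions, and that lowers both the complex and the transition state by a few kcal/mol against the separated molecules.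

Next comes the method, with the structures left untouched. With the saddle point and the minima on both sides kept as optimised at B3LYP-D3(BJ)/def2-SVP, the barrier in electronic energy above the separated molecules in the gas phase comes to 9.6 kcal/mol at B3LYP-D3(BJ)/def2-SVP, 14.0 kcal/mol at M06-2X/6-31G(d), 15.9 kcal/mol at ωB97X-D/6-311+G(d,p), 19.0 kcal/mol at ωB97X-D/def2-TZVP and 16.5 kcal/mol at ωB97M-V/def2-TZVP. Three of those barriers can also be read as shifts. With B3LYP-D3(BJ)/def2-SVP as the reference, M06-2X/6-31G(d)//B3LYP-D3(BJ)/def2-SVP gives a barrier, counted from the separated molecules, that is 4.4 kcal/mol higher, in electronic energy in the gas phase. Likewise, with B3LYP-D3(BJ)/def2-SVP as the reference, ωB97X-D/6-311+G(d,p)//B3LYP-D3(BJ)/def2-SVP gives a barrier, counted from the separated molecules, that is 6.3 kcal/mol higher, in electronic energy in the gas phase. In the same way, with B3LYP-D3(BJ)/def2-SVP as the reference, ωB97X-D/def2-TZVP//B3LYP-D3(BJ)/def2-SVP gives a barrier, counted from the separated molecules, that is 9.4 kcal/mol higher, in electronic energy in the gas phase.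

The last question is where the step leads. The path ends with a reaction energy of -65.9 kcal/mol at ωB97M-V/def2-TZVP//B3LYP-D3(BJ)/def2-SVP in the gas phase, in electronic energy, between the minima at the two ends of the path. The geometry's own level returns a reaction energy of -63.5 kcal/mol at B3LYP-D3(BJ)/def2-SVP in the gas phase, in electronic energy, between the minima at the two ends of the path. The step also carries a reaction energy of -75.0 kcal/mol at ωB97M-V/def2-TZVP//B3LYP-D3(BJ)/def2-SVP in the gas phase, in electronic energy, between the separate, relaxed molecules of the two sides. The blind forecast of -60.0 kcal/mol for the reaction energy in electronic energy between the separate, relaxed molecules of the two sides at ωB97M-V/def2-TZVP//B3LYP-D3(BJ)/def2-SVP in the gas phase proved 15.0 kcal/mol too high.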